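`CC(C)CC[C@@:4]1(F)[N:7]=[N:3]1`

A fluorine atom and a branched chain of five carbons sit on C4 in the step drawn as `CC(C)CC[C@@:4]1(F)[N:7]=[N:3]1>>CC(C)CC[C:4]F.[N:7]#[N:3]`. The step drawn here, read from left to right, is a loss of dinitrogen from a diazirine to a carbene.

What stands on the left? One molecule stands there, and it holds a three-membered ring of one carbon and two nitrogen atoms. C4 is the carbon of that ring, and N7 and N3 are its two nitrogen atoms, which carry no further group.

What stands on the right? Two molecules stand there. One is the carbene, with C4 as its carbene centre. The other is dinitrogen, made up of N7 and N3.

Which bonds are gone, and which are new? C4-N7 breaks and C4-N3 breaks, in the same step. No new bond joins atoms that were apart on the left. N7-N3 is drawn on both sides, double on the left and triple on the right.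

Both reaction energies are differences between the separate, relaxed molecules of the two sides, product side less reactant side; a single level serves throughout, B3LYP-D3(BJ)/def2-SVP in the gas phase, for geometries and harmonic frequencies too; throughout this class one molecule becomes two. This step's reaction energy: 14.2 kcal/mol in electronic energy, 9.9 kcal/mol with zero-point energy; the correction is -4.3 kcal/mol. Splitting one molecule into two turns some vibrations into free motion; each vibration holds zero-point energy even at absolute zero, and the product side carries less of that energy. Across all classes, over 8,144 computed steps in which one molecule becomes two (none larger than 24 non-hydrogen atoms), the median of the corrections is -3.8 kcal/mol and four in five fall between -5.0 kcal/mol and -2.4 kcal/mol; where no class is known, take 3.8 kcal/mol off the electronic reaction energy and keep a margin of 1.4 kcal/mol. Narrowed to this class (107 counted steps) the median correction is -4.1 kcal/mol and four in five fall between -4.4 kcal/mol and -3.2 kcal/mol; this step's own correction lies inside that range. For a further step of the class: take 4.1 kcal/mol off its electronic reaction energy to obtain the one with zero-point energy; margin 0.9 kcal/mol, that range's farthest reach from its median; the two margins come from how far the corrections scatter; the error of the level itself is in neither. This step by the coarser rule: 10.4 kcal/mol, against 9.9 kcal/mol from the calculation, a gap of 0.5 kcal/mol, inside that rule's margin of 1.4 kcal/mol. With the class known, 14.2 kcal/mol less 4.1 kcal/mol comes to 10.1 kcal/mol, which leaves 0.2 kcal/mol to the computed 9.9 kcal/mol, inside the class's margin of 0.9 kcal/mol; of the two the class's rule lands nearer. On the same geometries the more reliable ωB97M-V/def2-TZVP gives this step an electronic reaction energy of +8.0 kcal/mol.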